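`[H]/N=[C:6](\[N:4]=[CH:8]/C)[N:7](C)C`

The bonds that change in this step lie in a ring of four reacting atoms at the saddle point: N7, C8, N4 and C6. The reactant `[H]/N=[C:6](\[N:4]=[CH:8]/C)[N:7](C)C` is an open chain. C6 carries an imino group with its hydrogen, the dimethylamino nitrogen N7, and N4, which is drawn with a double bond to C8, a carbon that bears one hydrogen and one methyl group. In the product `[H]/N=[C:6]1\[N-:4][C@H:8](C)[N+:7]1(C)C` the new bond N7-C8 forms. N7 is then bonded to four carbon atoms and is drawn with a positive formal charge, while N4 is drawn with a negative one. C8-N4 drops to a single bond. The product as drawn holds a ring made of two nitrogen and two carbon atoms, and the two formal charges sit on its two nitrogen atoms.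

The saddle point and the minima on both sides of it were optimised at B3LYP-D3(BJ)/def2-SVP in the gas phase; each further level enters as a single point on those structures. Two questions are open. How high is the barrier of this ring closure? By how much does the number differ when another level is applied to the same structures?

As to convention, energies are given in electronic energy at B3LYP-D3(BJ)/def2-SVP in the gas phase, unless something else is named, and a barrier is counted from the minimum at the reactant end of the path.

The shifts come before the barriers themselves. With regard to the dispersion correction, at B3LYP-D3(BJ)/def2-SVP, in electronic energy, the D3(BJ) dispersion term lowers the barrier, counted from the minimum at the reactant end of the path, by 1.2 kcal/mol. For the change of level, the calculation finds that going from B3LYP-D3(BJ)/def2-SVP to M06-2X/def2-TZVP//B3LYP-D3(BJ)/def2-SVP, in electronic energy in the gas phase, moves the barrier, counted from the minimum at the reactant end of the path, by 0.4 kcal/mol, which counts as about the same. What is shown concerns these levels and this one saddle point only.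

The barriers themselves stand side by side in one statement: keeping the structures of the saddle point and of the minima on both sides as B3LYP-D3(BJ)/def2-SVP gave them, the barrier in electronic energy above the minimum at the reactant end of the path in the gas phase is 43.8 kcal/mol at B3LYP-D3(BJ)/def2-SVP, 45.0 kcal/mol at B3LYP/def2-SVP and 44.3 kcal/mol at M06-2X/def2-TZVP.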